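`[CH2:8]=[S+:2][O-:5].COC(=O)[CH:7]=[CH2:9]`

C8-C9 and O5-C7 are the two bonds to be made in `[CH2:8]=[S+:2][O-:5].COC(=O)[CH:7]=[CH2:9]>>COC(=O)[C@H:7]1[O:5][S:2][CH2:8][CH2:9]1`. As drawn, from left to right, this step is a 1,3-dipolar cycloaddition of a sulfine (a thiocarbonyl oxide) to an alkene.

What are the two molecules on the left? In the sulfine, the methylene carbon C8 is doubly bonded to S2, which carries a formal positive charge. S2 is singly bonded to O5, which carries a formal negative charge. The alkene is methyl acrylate: C9 is its methylene end, doubly bonded to C7, and C7 holds one hydrogen and the methyl ester group.

What stands on the right? There is one molecule, with a saturated ring of five atoms: one oxygen, one sulfur and three carbons. Its sulfur and oxygen carry no formal charge.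

Which bonds differ between the sides? The new C8-C9 bond joins the two methylene ends, and the new O5-C7 bond places the oxygen on the carbon that holds the ester group. C8-S2 drops to a single bond, and C9-C7 drops to a single bond.

A reaction energy is the difference between the separate, relaxed molecules of the two sides; both levels are run on one set of geometries, from B3LYP-D3(BJ)/def2-SVP; the comparison is of electronic energies in the gas phase. From B3LYP-D3(BJ)/def2-SVP to ωB97M-V/def2-TZVP this step's reaction energy goes from -43.6 kcal/mol to -34.5 kcal/mol, a shift of +9.1 kcal/mol. For this class (512 counted steps), shifts run from +6.5 kcal/mol to +9.6 kcal/mol in eight cases of ten, with a median of +8.1 kcal/mol; this step, one of those counted, lies inside that span. With a further step of this class in hand, the class's rule gives that step's reaction energy at ωB97M-V/def2-TZVP as the one at B3LYP-D3(BJ)/def2-SVP plus 8.1 kcal/mol, with a margin of 1.6 kcal/mol, as far as that span reaches from the median; what the margin covers is the shift's spread among the counted steps, not the error of either level. Worked on this step, -43.6 kcal/mol plus 8.1 kcal/mol makes -35.5 kcal/mol; at ωB97M-V/def2-TZVP the calculation gives -34.5 kcal/mol; the two values lie 1.0 kcal/mol apart, inside the margin.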